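`C[C:8](C)([N:4]=O)[CH2:3][CH3:5]`

Let us draw the ring on the board: four atoms, N4, C8, C3 and C5, and every bond that changes runs along its edges. The starting molecule is `C[C:8](C)([N:4]=O)[CH2:3][CH3:5]`. C8 is the quaternary carbon; it carries two methyl groups, the nitroso nitrogen N4 and the methylene carbon C3. C3 in turn carries the terminal methyl carbon C5. On the product side we have `C[C:8](C)=[CH2:3]` and `O=[N:4][CH3:5]`.

We read the bookkeeping straight off the drawings. C5-N4 forms. C3-C5 breaks. C8-N4 breaks. C8-C3 rises to a double bond. The methyl group leaves one corner of the ring and ends on the nitrogen across from it, and the nitrogen lets go of the carbon that held it. Two molecules come out of one.

What do we want to know? Where along the way does the transition state lie? Do the two breaking bonds go at once, or one after the other? How high is the top of the path?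

A word on conventions as we go: bond orders are Wiberg bond orders in the IAO basis and charges are IAO charges. And for the energies, what follows is electronic energy at B3LYP-D3(BJ)/def2-SVP in the gas phase wherever nothing else is named, with each barrier counted from the minimum at the reactant end of the path.

We begin at the reactant end and look at the three edges of the ring that are made or lost, with the distance from the methyl carbon to the nitrogen as the thing to watch. In the calculation, 3% into the stretch of the path in which the bonds change, the electronic energy at B3LYP-D3(BJ)/def2-SVP in the gas phase stands at 29.7 kcal/mol above the minimum at the reactant end of the path; C5-N4 is 2.29 Å long (bond order 0.06), C3-C5 is 1.78 Å long (0.95), C8-N4 is 1.56 Å long (0.89).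

Now we walk on toward the summit. Where does it stand? The computed path says that the transition state lies at 41% of the stretch of the path in which the bonds change. Its height comes out as a barrier of 66.5 kcal/mol in electronic energy above the minimum at the reactant end of the path at B3LYP-D3(BJ)/def2-SVP in the gas phase. On the same geometries, the second method gives a barrier of 75.2 kcal/mol in electronic energy above the minimum at the reactant end of the path at ωB97M-V/def2-TZVP//B3LYP-D3(BJ)/def2-SVP in the gas phase.

Next we step across the top and look at the same three edges again. The methyl carbon now sits between the carbon it leaves and the nitrogen it goes to, so we read both of its distances side by side, and then the bond from the nitrogen to the quaternary carbon. Here, 49% into the stretch of the path in which the bonds change, the electronic energy at B3LYP-D3(BJ)/def2-SVP in the gas phase stands at 64.7 kcal/mol above the minimum at the reactant end of the path; C5-N4 is 1.94 Å long (bond order 0.62), C3-C5 is 2.37 Å long (0.21), C8-N4 is 1.82 Å long (0.51).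

That leaves the question of sequence for the two bonds that are lost. One holds the methyl group to the methylene carbon, the other holds the nitroso group to the quaternary carbon. Do they go as a pair? By the computed bond orders, along the path C8-N4 lags behind C3-C5.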